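Here is the question for you today: when this anion sheds carbon dioxide, how far has each of its two breaking bonds gone at the saddle point?

Start with the drawing: `Fc1cc2[c:6]([C:10](=[O:3])[O-:4])[n:8][o:1][c:5]2cc1-c1cccnc1>>[O:3]=[C:10]=[O:4].Fc1cc([C:6]#[N:8])[c:5]([O-:1])cc1-c1cccnc1`. As drawn, from left to right, this step is a Kemp decarboxylation, in which a 1,2-benzisoxazole-3-carboxylate loses carbon dioxide as the N-O bond breaks, drawn as one step.

Now read the structures with me. The reactant holds a five-membered ring fused to a benzene ring. Within the smaller ring, C6 is bonded to N8, N8 to O1, and O1 to C5. Outside that ring, C6 carries the carboxylate carbon C10, with its oxygens O3 and O4. The benzene ring also bears a fluorine and a pyridine ring, neither of them on a reacting atom.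

What has to change? Two bonds break, C10-C6 and N8-O1, and none forms. On the product side, C6 and N8 make up the cyano group, O1 is the negatively charged oxygen on C5, and O4-C10 rises to a double bond in carbon dioxide.

Does an intermediate sit between the two ends? Along the path the bonds change in one stage. So there is one saddle point to examine, and it has a single imaginary frequency of 411i cm-1. Do both bonds take part in that motion? Yes: of the stretching of the two breaking bonds in the imaginary mode, C10-C6 makes up 48%.

How long are the two bonds there? The optimised structure has lengths of 1.81 Å for C10-C6 and 2.11 Å for N8-O1 at the transition state. Compare C10-C6 at 1.53 Å at the reactant end of the path and N8-O1 at 1.40 Å.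

How far has each bond come? Charges are IAO charges and bond orders are Wiberg bond orders in the IAO basis, at B3LYP-D3(BJ)/ma-def2-SVP (with p functions on hydrogen). The bond order of C10-C6 at the transition state, 0.50, is larger than that of N8-O1, 0.36. Set against the products, C10-C6 has covered 46% of the way to its product bond order at the transition state, and N8-O1 has covered 67% of the way to its product bond order. Along the path C10-C6 lags behind N8-O1. Where between the ends does that place the saddle point? This is a central transition state, and the two breaking bonds have made 56% of their change in bond order on average at the transition state.

What about the negative charge, which the product holds on O1? That atom carries -0.20 e on O1 at the reactant end of the path and -0.51 e on O1 at the transition state.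

Now you can ask how high the climb is. Energies are given in electronic energy at ωB97M-V/def2-TZVP//B3LYP-D3(BJ)/ma-def2-SVP (with p functions on hydrogen) in a conductor-like polarizable continuum model of acetonitrile and a barrier is counted from the reactant at its lowest located minimum, unless something else is named; the geometries were optimised in that medium too. The calculation gives a 29.0 kcal/mol barrier at ωB97M-V/def2-TZVP//B3LYP-D3(BJ)/ma-def2-SVP (with p functions on hydrogen) in a conductor-like polarizable continuum model of acetonitrile, in electronic energy, above the reactant at its lowest located minimum.

And where does the step end? For the whole step, you have a reaction energy of -22.2 kcal/mol at ωB97M-V/def2-TZVP//B3LYP-D3(BJ)/ma-def2-SVP (with p functions on hydrogen) in a conductor-like polarizable continuum model of acetonitrile, in electronic energy, between the separate, relaxed molecules of the two sides.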